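Which groups sit on or next to the reacting atoms? The structures as drawn answer that: `ClC=[C:1]=[O:7].CO[CH:2]=[C:6]=O>>CO[C@@H:2]1/[C:1](=C\Cl)[O:7][C:6]1=O`

As drawn, from left to right, this step is a [2+2] cycloaddition of two ketenes to a 4-alkylidene beta-lactone (the diketene type).

What does each partner carry? The ketene on the left runs from a carbon bearing chlorine and one hydrogen, through C1, to O7. The chlorine therefore sits next to the reacting atom C1, on a carbon that has no label. C1 and O7 themselves carry no substituent. The ketene on the right runs from C2, through C6, to an oxygen that has no label. C2 bears a methoxy group and one hydrogen, which places the methoxy group directly on a reacting atom. C6 is bonded to C2 and its own oxygen and to nothing else.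

Which bonds change? Two bonds form. C2-C1 joins the carbon bearing the methoxy group to the central carbon of the chlorine-bearing ketene. C6-O7 joins the central carbon of the methoxy-bearing ketene to the oxygen of its partner. No bond is marked as breaking. C2-C6 drops to a single bond, and C1-O7 drops to a single bond. Each ketene thus keeps one of its two cumulated double bonds.

What does the product look like? It holds a four-membered ring with one oxygen in it. Going round that ring, the atoms run C2, C1, O7, C6 and back to C2. The ring atoms C1 and O7 come from the chlorine-bearing ketene, and C2 and C6 from the methoxy-bearing one.

What stands on each ring atom in the product? C2 keeps its methoxy group and its hydrogen, and it is now a stereocentre. C1 keeps its double bond to the carbon bearing chlorine, and that double bond now lies outside the ring. C6 keeps its double bond to the unlabelled oxygen, as the carbonyl group of the lactone. O7 is now the ring oxygen, bonded to both C1 and C6.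

At B3LYP-D3(BJ)/def2-SVP in the gas phase: electronic energies, counted from the complex of the two partners; a bond's progress is the share made of its change in Wiberg bond order between the path's two ends. The step has a barrier of 11.1 kcal/mol and a reaction energy of -38.7 kcal/mol. The saddle point has C2-C1 at 2.08 Å (bond order 0.33) and C6-O7 at 2.30 Å (bond order 0.14).

At the saddle point the two forming bonds have come 24% of their way on the mean; its class, 251 steps computed alike, has a median of 33%, with eight of ten from 26% to 44%: this step lies under the lower end of that span. Halved at the median of their reaction energies, -30.8 kcal/mol, these steps show a median of 28% at the saddle points of the more downhill half and of 39% in the other half: in this class the bonds have come less far at the saddle points of the more downhill steps; this step is of the more downhill half. Three classes, computed alike and ordered by their median reaction energies, each with that median and, behind it, the median of how far the bonds have come at its saddle points: a 1,3-dipolar cycloaddition of an azimine to an alkyne, 158 steps: -51.5 kcal/mol, 30%; this step's class, 251 steps: -30.8 kcal/mol, 33%; a Chugaev elimination, 42 steps: +2.6 kcal/mol, 45%.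

In 97 of every 100 steps of this step's class the bond that stands in C2-C1's place is further along at the saddle point than the one in C6-O7's, in 0 the other way round; in 3 the two are level or no call can be made; in this step C2-C1 is the further along. In this step's class the bonds have come within 11 points of the class's median in eight of ten or more of the steps: so much to allow for on a next step of the class; less far the more downhill that next step is.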